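`C[CH:3]=[N+:2]=[N-:7].CN(C)C(=O)[C:6]#[CH:9]`

I have two bonds to make, C3-C6 and N7-C9, in `C[CH:3]=[N+:2]=[N-:7].CN(C)C(=O)[C:6]#[CH:9]>>CN(C)C(=O)[C:6]1=[CH:9][N:7]=[N:2][C@@H:3]1C`. I find no bond that has to break outright. C3-N2 drops to a single bond. C6-C9 is drawn triple on the left and double on the right.

As drawn, from left to right, this step is a 1,3-dipolar cycloaddition of a diazo compound to an alkyne.

I go through the atoms one at a time. In `C[CH:3]=[N+:2]=[N-:7]`, C3 is the diazo carbon: it carries a methyl group and one hydrogen, and it is double-bonded to N2. N2 stands between C3 and N7 and bears the positive charge. N7 is the terminal nitrogen and bears the negative charge. In `[CH:9]#[C:6]C(=O)N(C)C`, C6 carries the dimethylamide group and C9 carries the hydrogen. C3 has to meet C6. N7 has to meet C9. C3-C6 joins carbon to carbon, and N7-C9 joins nitrogen to carbon.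

Now the other side, `C[C@H:3]1[N:2]=[N:7][CH:9]=[C:6]1C(=O)N(C)C`. The drawn product holds a ring of five atoms. I read round it: C3, N2, N7, C9, C6, and back to C3. C3 keeps its methyl group and its hydrogen. C9 keeps its hydrogen. The dimethylamide group stays on C6. The formal charges on N2 and N7 are gone as drawn.

That fixes the atoms. Next I follow the path from the reactant end, and I settle the terms for the numbers. Unless something else is named, an energy here is an electronic energy at B3LYP-D3(BJ)/def2-SVP in the gas phase and a barrier is counted from the complex of the two partners. By bond order is meant the Wiberg bond order in the IAO basis, by charge the IAO charge.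

I look at C3-C6 and N7-C9 now. In the calculation, at 1% of the stretch of the path in which the bonds change, the electronic energy at B3LYP-D3(BJ)/def2-SVP in the gas phase is 6.0 kcal/mol above the complex of the two partners, with C3-C6 at 2.70 Å (bond order 0.05), N7-C9 at 2.57 Å (0.07).

Where does the transition state lie? The calculation finds that the transition state comes at 33% of the stretch of the path in which the bonds change.

How high is it? The calculation gives a 13.3 kcal/mol barrier above the complex of the two partners, in electronic energy at B3LYP-D3(BJ)/def2-SVP in the gas phase. Beside it stands a 14.6 kcal/mol barrier above the complex of the two partners, in electronic energy at ωB97M-V/def2-TZVP//B3LYP-D3(BJ)/def2-SVP in the gas phase.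

Is this transition state early or late? Early or late is judged here by the bond orders: on average the two forming bonds have come 26% of their way at the transition state (early under 40%, late over 60%), which makes it early; the place on the way, in per cent of the stretch, is a second measure.

I note the shape of the path as a plain fact. Along the path the bonds change in one stage.

I turn to C3 and C6 once more, and to N7 and C9. On the computed path, at 52% of the stretch of the path in which the bonds change, the electronic energy at B3LYP-D3(BJ)/def2-SVP in the gas phase is 7.3 kcal/mol above the complex of the two partners, with C3-C6 at 2.06 Å (bond order 0.54), N7-C9 at 2.05 Å (0.53).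

The path goes on beyond the point at 52% of that stretch: the energy there is still 57.4 kcal/mol above the minimum at the product end of the path. Computed, the step has a -50.1 kcal/mol reaction energy between the minima at the two ends of the path, in electronic energy at B3LYP-D3(BJ)/def2-SVP in the gas phase.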